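In `COC(=O)[CH:4]=[N+:5]=[N-:7]` a methoxycarbonyl group sits directly on the diazo carbon C4, which is bonded to N5, and N5 in turn carries the terminal nitrogen N7. In `[CH:8]#[C:3]Cc1ccc(Cl)cc1` the internal alkyne carbon C3 bears a methylene group linked to a chlorophenyl ring, while the terminal alkyne carbon C8 bears hydrogen. The reaction as drawn is `COC(=O)[CH:4]=[N+:5]=[N-:7].Clc1ccc(C[C:3]#[CH:8])cc1>>COC(=O)[C@@H:4]1[N:5]=[N:7][C:3](Cc2ccc(Cl)cc2)=[CH:8]1`. C4-C8 forms and N7-C3 forms, closing a ring of five atoms. C4-N5 drops to a single bond, and C3-C8 drops from a triple to a double bond. The second member differs in one group: `CC(=O)[CH:4]=[N+:5]=[N-:7]` carries an acetyl group on C4 in place of the methoxycarbonyl group, and the alkyne stays the same. The varied group stands on an atom that gains a bond.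

The forecaster reasoned that the filled orbital of the diazo compound would interact with the empty orbital of the alkyne. Lowering that filled orbital should raise the barrier. The forecaster judged the ketone carbonyl to be the stronger acceptor because the alkoxy oxygen of the ester would blunt its pull. The acetyl member should then be less nucleophilic at C4 and stiffer toward bending, while the methoxycarbonyl member should reach the ring-forming geometry more easily. The forecaster expected the methoxycarbonyl member to have the lower barrier, with a gap set by the difference in acceptor strength between ketone and ester.

Unless the sentence names something else, read every energy as electronic energy at ωB97M-V/def2-TZVP on geometries from B3LYP-D3(BJ)/def2-SVP in the gas phase and every barrier as measured from the separated molecules. On the direction of the effect, the blind forecast that the methoxycarbonyl member would have the lower barrier does not hold: the barrier in electronic energy above the separated molecules at ωB97M-V/def2-TZVP//B3LYP-D3(BJ)/def2-SVP in the gas phase for the methoxycarbonyl member, 19.2 kcal/mol, is higher than that for the acetyl member, 17.4 kcal/mol. The blind forecast of 1.5 kcal/mol for the gap by which the methoxycarbonyl member would lie below the other, both barriers taken in electronic energy above the separated molecules at ωB97M-V/def2-TZVP//B3LYP-D3(BJ)/def2-SVP in the gas phase, came out 3.3 kcal/mol too large. Written as a difference between the two reactions, the barrier in electronic energy above the separated molecules at ωB97M-V/def2-TZVP//B3LYP-D3(BJ)/def2-SVP in the gas phase of the methoxycarbonyl member lies 1.8 kcal/mol above that of the acetyl member.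

By bond order is meant the Wiberg bond order in the IAO basis, by charge the IAO charge, at B3LYP-D3(BJ)/def2-SVP. In each member the reacting atoms form a ring of five atoms at the transition state, and the carbonyl group on C4 is s-trans. The varied group stands on C4. The next bond to ask about is C4-C8, with the charge on C4. Then come N7-C3 and the charges on N7, C8 and C3. The two members are about the same in the C4-C8 distance, the N7-C3 distance, the charge on C4, the charge on N7, the charge on C8 and the charge on C3, all at the transition state. As for the position on the path, the transition state is early in both members. For the end of the step, the reaction energy in electronic energy between the separate, relaxed molecules of the two sides at ωB97M-V/def2-TZVP//B3LYP-D3(BJ)/def2-SVP in the gas phase for the acetyl member, -50.3 kcal/mol, is lower than that for the methoxycarbonyl member, -49.0 kcal/mol. A second pair of barriers comes from the geometry optimisations themselves: the barrier in electronic energy above the separated molecules at B3LYP-D3(BJ)/def2-SVP in the gas phase for the acetyl member, 13.7 kcal/mol, and that for the methoxycarbonyl member, 14.3 kcal/mol, are about the same.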